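`C=C/[CH:7]=[N+:3](\C)[CH2-:9].C/[CH:1]=[CH:4]\C(F)(F)F`

Five reacting atoms form the ring in which the bonds change: C7, N3, C9, C4 and C1. I write the step out as drawn: `C=C/[CH:7]=[N+:3](\C)[CH2-:9].C/[CH:1]=[CH:4]\C(F)(F)F>>C=C[C@H:7]1[N:3](C)[CH2:9][C@@H:4](C(F)(F)F)[C@H:1]1C`

As drawn, from left to right, this step is a 1,3-dipolar cycloaddition of an azomethine ylide to an alkene.

I take the left partner. C7 carries the vinyl group and has a double bond to N3. N3 carries a methyl group and the formal positive charge. C9 is a methylene end, bonded to N3, with the formal negative charge. That partner is placed.

Now the right partner. C1 carries a methyl group. C4 carries the trifluoromethyl group. C1 and C4 share a double bond. Good.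

I go to the drawn product. C7 is joined to C1 and C9 is joined to C4, so a ring of five atoms closes through N3. Two bonds form: C7-C1 and C9-C4. C7-N3 drops to a single bond. C1-C4 drops to a single bond. The drawn product has no formal charges. Around the ring I count the vinyl group on C7, the methyl group on N3, the methyl group on C1 and the trifluoromethyl group on C4. Each substituent keeps its atom. C7, C1 and C4 each carry a stereo mark in the product. The transition state I follow is endo, with the methyl group on C1 as the reference group.

The drawing ends here, and I need the calculation. I fix my terms: the setting, unless another is named: electronic energy, B3LYP-D3(BJ)/def2-SVP, the gas phase, with a barrier measured from the complex of the two partners. For the bonds, the charges are IAO charges and the bond orders are of Wiberg's kind, in the IAO basis.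

I look at the pair C7 and C1, and at the pair C9 and C4. 2% into the stretch of the path in which the bonds change, the electronic energy at B3LYP-D3(BJ)/def2-SVP in the gas phase stands at 0.9 kcal/mol above the complex of the two partners; C7-C1 is 2.76 Å long (bond order 0.10), C9-C4 is 2.73 Å long (0.10).

Where does the transition state lie? The transition state lies at 31% of the stretch of the path in which the bonds change.

How high is the climb? The climb comes out as a 2.4 kcal/mol barrier at B3LYP-D3(BJ)/def2-SVP in the gas phase, in electronic energy, above the complex of the two partners, and the second method gives a 3.1 kcal/mol barrier at ωB97M-V/def2-TZVP//B3LYP-D3(BJ)/def2-SVP in the gas phase, in electronic energy, above the complex of the two partners.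

How far have the bond changes come at that transition state? Judged by how far the bond changes have come at the transition state, 22% on average (under 40% early, over 60% late), the transition state is early; the per cent of the stretch says where it lies on the way, which is another measure.

Along the path the bonds change in one stage.

I turn to C7-C1 and C9-C4 again. 96% into the stretch of the path in which the bonds change, the electronic energy at B3LYP-D3(BJ)/def2-SVP in the gas phase stands at 34.3 kcal/mol below the complex of the two partners; C7-C1 is 1.76 Å long (bond order 0.86), C9-C4 is 1.65 Å long (0.91).

The path goes on beyond the point at 96% of that stretch: the energy there is still 11.0 kcal/mol above the minimum at the product end of the path. The whole step comes to a -45.3 kcal/mol reaction energy at B3LYP-D3(BJ)/def2-SVP in the gas phase, in electronic energy, between the minima at the two ends of the path. For steps of this kind the more reliable ωB97M-V/def2-TZVP puts the reaction energy about 9 kcal/mol lower than B3LYP-D3(BJ)/def2-SVP does, which would make it about -54 kcal/mol for this step.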